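`O=S(=O)(c1ccccc1)[CH:6]=[N+:9]=[N-:2].CS[C:5]#[CH:3]>>CS[C:5]1=[CH:3][N:2]=[N:9][C@@H:6]1S(=O)(=O)c1ccccc1`

`O=S(=O)(c1ccccc1)[CH:6]=[N+:9]=[N-:2].C[C:5]#[CH:3]>>C[C:5]1=[CH:3][N:2]=[N:9][C@@H:6]1S(=O)(=O)c1ccccc1`

Each of the two reactions drawn here, read from left to right, is a 1,3-dipolar cycloaddition of a diazo compound to an alkyne.

The two drawings differ at one place, the group on C5: the methylthio member has a sulfur atom there, bearing a methyl group, and the methyl member has a methyl group joined straight to C5 through its carbon. The diazo compound is the same in each reaction. Its carbon, C6, holds one hydrogen and a phenylsulfonyl group and is double-bonded to N9, which is double-bonded in turn to the end nitrogen, N2. N9 carries a positive formal charge and N2 a negative one. The partner is a terminal alkyne, with a triple bond between C5 and C3 and one hydrogen on C3.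

Two bonds form in each reaction: C6-C5 and N2-C3. No bond breaks as drawn. C6-N9 drops to a single bond, and C5-C3 drops to a double bond. The varied group stands directly on C5, an atom that gains a new bond, and it is attached to no other reacting atom.

Each product is a neutral five-membered ring made of C5, C3, N2, N9 and C6, with a double bond between N2 and N9. The varied group stays on the ring as a substituent, and the phenylsulfonyl group and the hydrogen stay on C6.

Each structure is the one optimised in the gas phase, and the solvent model is laid on it by a single point; for either member a barrier is the height above the separated molecules; no lower barrier is named where the two lie within 1.0 kcal/mol; electronic energy and the level B3LYP-D3(BJ)/def2-SVP hold for every barrier here.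

The methylthio member comes to a barrier of 9.8 kcal/mol in the gas phase, the methyl member to one of 13.1 kcal/mol; between the two lies a gap of 3.3 kcal/mol, the methylthio member being the lower.

In a conductor-like polarizable continuum model of acetonitrile the calculation gives 11.9 kcal/mol for the methylthio member and 15.9 kcal/mol for the methyl member; the gap is 4.0 kcal/mol, and the lower barrier is the methylthio member's.

The change from the gas phase to the conductor-like model of acetonitrile moves the methylthio member's barrier by +2.1 kcal/mol and the methyl member's by +2.8 kcal/mol; taken as the methyl member's barrier less the methylthio member's, the gap is +3.3 kcal/mol in the gas phase and +4.0 kcal/mol in the conductor-like model of acetonitrile, a move of 0.7 kcal/mol.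

Across 326 counted pairs of 312 reactions in this class, a gap moves by 0.6 kcal/mol in the median where a barrier moves by 1.5 kcal/mol (sizes alone), and by 1.4 kcal/mol or less in eight pairs of ten; counted over the 225 pairs whose gap is called in the gas phase: the same order in the conductor-like model of acetonitrile in 203, the other order in 1, too close to call in 21; this pair is one of those counted.

For a further pair of this class, the gap in the conductor-like model of acetonitrile is estimated as the gap in the gas phase, plus or minus 1.4 kcal/mol in eight cases of ten; against a gap's 0.6 kcal/mol, a barrier's own median move is 1.5 kcal/mol: twice as much or more; these numbers are on the change of medium alone, not on how true the continuum model is.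

The gap of this pair moves by 0.7 kcal/mol, which lies within the 1.4 kcal/mol of eight in ten; the order of the two holds, with the methylthio member the lower in the gas phase as in the conductor-like model of acetonitrile.

How often such an estimate holds was counted on some computed cases of the class; for further cases it may hold less often.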